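At the saddle point of `C=C[C:7]#[N+:6][O-:4].CCOC(=O)[C:3]#[CH:2]>>C=C[c:7]1[n:6][o:4][c:3](C(=O)OCC)[cH:2]1`, the reacting atoms C7, N6, O4, C3 and C2 form a ring of five atoms. On the left of the arrow, C7 carries the vinyl group and is triple-bonded to N6. N6 bears a positive formal charge and is bonded to O4, which bears a negative one. In the other reactant, C3 carries the ester group and is triple-bonded to C2, the end that bears hydrogen. Reading the drawing across the arrow, two bonds form: C7-C2 and O4-C3. The drawn product has the vinyl group on C7, the ester group on C3, and neither formal charge. The step drawn here, read from left to right, is a 1,3-dipolar cycloaddition of a nitrile oxide to an alkyne.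

The saddle point and the minima on both sides were optimised at B3LYP-D3(BJ)/def2-SVP in the gas phase; each further level is a single point on those geometries. Two questions stay open. How high is the barrier at the level of the optimisation, and what is the reaction energy there? And how far do the two numbers differ at each further level? Here the level is B3LYP-D3(BJ)/def2-SVP in the gas phase, energies are told in electronic energy and a barrier is measured from the separated molecules, save where something else is named. For the passage from the two reactants to the product, the calculation finds an 8.0 kcal/mol barrier at B3LYP-D3(BJ)/def2-SVP in the gas phase, in electronic energy, above the separated molecules. The whole step carries a -84.0 kcal/mol reaction energy at B3LYP-D3(BJ)/def2-SVP in the gas phase, in electronic energy, between the separate, relaxed molecules of the two sides.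

Two of the further levels share one basis set, and they come next. What does the first of them give? The saddle point lies at a 12.2 kcal/mol barrier at B3LYP/6-31G(d)//B3LYP-D3(BJ)/def2-SVP in the gas phase, in electronic energy, above the separated molecules, and the whole step carries a -82.5 kcal/mol reaction energy at B3LYP/6-31G(d)//B3LYP-D3(BJ)/def2-SVP in the gas phase, in electronic energy, between the separate, relaxed molecules of the two sides. Set against B3LYP-D3(BJ)/def2-SVP, B3LYP/6-31G(d)//B3LYP-D3(BJ)/def2-SVP raises the barrier, counted from the separated molecules, by 4.2 kcal/mol; both barriers are in electronic energy in the gas phase. The other level of that pair yields a 6.5 kcal/mol barrier at B3LYP-D3(BJ)/6-31G(d)//B3LYP-D3(BJ)/def2-SVP in the gas phase, in electronic energy, above the separated molecules, and the whole step comes to a -87.7 kcal/mol reaction energy at B3LYP-D3(BJ)/6-31G(d)//B3LYP-D3(BJ)/def2-SVP in the gas phase, in electronic energy, between the separate, relaxed molecules of the two sides. Set against B3LYP-D3(BJ)/def2-SVP, B3LYP-D3(BJ)/6-31G(d)//B3LYP-D3(BJ)/def2-SVP lowers the barrier, counted from the separated molecules, by 1.5 kcal/mol; both barriers are in electronic energy in the gas phase.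

The last level has the basis set of the optimisation and another functional. What happens to the two numbers there? The saddle point stands at an 8.1 kcal/mol barrier at PBE0-D3(BJ)/def2-SVP//B3LYP-D3(BJ)/def2-SVP in the gas phase, in electronic energy, above the separated molecules, and the whole step carries a -91.9 kcal/mol reaction energy at PBE0-D3(BJ)/def2-SVP//B3LYP-D3(BJ)/def2-SVP in the gas phase, in electronic energy, between the separate, relaxed molecules of the two sides. Set against B3LYP-D3(BJ)/def2-SVP, PBE0-D3(BJ)/def2-SVP//B3LYP-D3(BJ)/def2-SVP moves the barrier, counted from the separated molecules, by 0.1 kcal/mol: the two values count as about the same; both barriers are in electronic energy in the gas phase.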